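Look at what sits on the reacting atoms in `COC(=O)[N:2]=[N+:3]=[N-:1].FC(F)[C:6]#[CH:5]>>COC(=O)[n:2]1[n:3][n:1][cH:5][c:6]1C(F)F`. Start with the azide, `COC(=O)[N:2]=[N+:3]=[N-:1]`. Its three nitrogens form a chain, N2, N3, N1, and the two ends of that chain are the atoms that take up new bonds. N1 is the terminal nitrogen and carries no substituent. N2 is the inner end, and it is bonded to the carbonyl carbon of a methyl ester group. So the azide bears its one substituent directly on a reacting atom, and a carbonyl oxygen and a methoxy oxygen stand on the carbon next to N2.

Now the alkyne, `[CH:5]#[C:6]C(F)F`. What does it carry? C5 is the terminal carbon, and it bears one hydrogen. C6 is the internal carbon, and it bears a difluoromethyl group. Two fluorine atoms and a hydrogen therefore stand on the carbon next to C6.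

The step drawn here, read from left to right, is a 1,3-dipolar cycloaddition of an azide to an alkyne.

Which atom meets which? Two bonds form, N2-C6 and N1-C5. Read them across the two molecules: the nitrogen with the ester group joins the carbon with the difluoromethyl group, and the unsubstituted terminal nitrogen joins the carbon with the hydrogen. The drawing shows no bond breaking outright. What becomes of the atoms in between? N2, N3, N1, C5 and C6 close into one ring of five atoms, three nitrogens and two carbons, and that ring is the product, `COC(=O)[n:2]1[n:3][n:1][cH:5][c:6]1C(F)F`. C6-C5, drawn as a triple bond in the alkyne, is drawn as a double bond in the product. The azide is drawn with formal charges, plus on N3 and minus on N1, and the product is drawn with none.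

Where do the groups end up? The ester group stays on N2 and the difluoromethyl group stays on C6, and N2-C6 is a new ring bond, so the two groups stand on neighbouring ring atoms. C5 keeps its hydrogen and is bonded to N1. Now take the path from the complex of the two partners to this ring: how high is the climb, and how far have the two new bonds come at its saddle point?

Energies are electronic, at B3LYP-D3(BJ)/def2-SVP in the gas phase, counted from the complex of the two partners; how far a bond has come means the share made of its change in Wiberg bond order between the path's two ends. The step has a barrier of 18.9 kcal/mol and a reaction energy of -63.6 kcal/mol. At the saddle point N2-C6 measures 2.19 Å (bond order 0.25) and N1-C5 measures 2.15 Å (bond order 0.32). There the two forming bonds have come 23% of their way on the mean; in its class, 204 steps computed alike, the median is 22% and eight of ten lie between 21% and 24%: this step lies at the upper edge of that span, within a point of its end. Cut in two at their median reaction energy, -66.6 kcal/mol, these steps stand so: the more downhill half has its saddle points at a median of 21%, the other half at 22%: within a point of each other: in this class the two halves do not part; this step is of the less downhill half. Its class beside two others computed alike, in the order of their median reaction energies; each gives that median and the median of how far the bonds have come at the saddle points: this step's own class, 204 steps: -66.6 kcal/mol, 22%; 168 steps of the kind a [3,3]-sigmatropic rearrangement of an allylic cyanate or thiocyanate to an isocyanate or isothiocyanate: -29.7 kcal/mol, 38%; 709 steps of the kind an electrocyclic ring opening of a cyclobutenone to a vinylketene: -1.0 kcal/mol, 59%. Eight of ten or more of the steps of this step's class keep within 2 points of its median; allow for as much on a next step of the class.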